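The phenyl member: `C/[N:6]=[N+:5](\C)[N-:4]c1ccccc1.Br[C:9]#[CH:7]>>C[N:6]1[N:5](C)[N:4](c2ccccc2)[CH:7]=[C:9]1Br`. The dimethylcarbamoyl member: `CN(C)C(=O)[N-:4]/[N+:5](C)=[N:6]/C.Br[C:9]#[CH:7]>>CN(C)C(=O)[N:4]1[N:5](C)[N:6](C)[C:9](Br)=[CH:7]1`. Each of the two reactions drawn here, read from left to right, is a 1,3-dipolar cycloaddition of an azimine to an alkyne.

The two reactions differ at one position, the group on N4: a phenyl ring in the phenyl member, and in the dimethylcarbamoyl member a dimethylcarbamoyl group joined to N4 through its carbonyl carbon. Everything else in the drawings is common to both. The azimine is a chain of three nitrogens, N6, N5 and N4. N6 and N5 each carry a methyl group and are joined by a double bond; N5 bears the formal positive charge and N4 the formal negative charge. The partner in both members is bromoacetylene, whose triple bond C9-C7 has bromine on C9 and hydrogen on C7. Two bonds form, N6-C9 and N4-C7, one at each end of the nitrogen chain. No bond breaks as drawn. N6-N5 drops to a single bond, and C9-C7 drops to a double bond. The changed group therefore sits directly on a reacting atom, N4, which gains a new bond to C7. Each product is a five-membered ring of N6, N5, N4, C7 and C9, and it still bears the group of its member on N4.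

A barrier means, for both members, the height above the separated molecules; the kind of energy and the medium stay the same throughout: electronic energy, in the gas phase; the energies at both levels rest on the geometries optimised at B3LYP-D3(BJ)/def2-SVP; which barrier is the lower is said only for gaps over 1.0 kcal/mol. At B3LYP/def2-SVP the barrier is 15.7 kcal/mol for the phenyl member and 17.0 kcal/mol for the dimethylcarbamoyl member: the two lie 1.3 kcal/mol apart, and the phenyl member has the lower barrier. The phenyl member's barrier stands at 7.5 kcal/mol and the dimethylcarbamoyl member's at 8.2 kcal/mol at B3LYP-D3(BJ)/def2-SVP: 0.7 kcal/mol apart, and so too close to call. Between B3LYP/def2-SVP and B3LYP-D3(BJ)/def2-SVP the two barriers move by -8.2 kcal/mol (the phenyl member) and -8.8 kcal/mol (the dimethylcarbamoyl member); taken as the dimethylcarbamoyl member's barrier less the phenyl member's, the gap is +1.3 kcal/mol at B3LYP/def2-SVP and +0.7 kcal/mol at B3LYP-D3(BJ)/def2-SVP, a move of 0.6 kcal/mol. Across 354 counted pairs of 297 reactions in this class, the same change of level moves a barrier by 8.6 kcal/mol in the median and a pair's gap by 0.4 kcal/mol, sizes without sign; eight of ten gaps move by 0.8 kcal/mol or less; 214 of the pairs have a gap that is called at B3LYP/def2-SVP: at B3LYP-D3(BJ)/def2-SVP the order is kept in 196 of these, turned round in 2 and too close to call in 16; the class's count takes in this pair too. As for a further pair of this class, the gap at B3LYP/def2-SVP stands for the gap at B3LYP-D3(BJ)/def2-SVP, give or take 0.8 kcal/mol in eight cases of ten; against a gap's 0.4 kcal/mol, a barrier's own median move is 8.6 kcal/mol: twice as much or more; these numbers leave aside how near either level comes to the truth. This pair's gap moves by 0.6 kcal/mol, within the allowance of 0.8 kcal/mol; and the order that is called at B3LYP/def2-SVP cannot be called at B3LYP-D3(BJ)/def2-SVP.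

How often such an estimate holds was counted on some computed cases of the class; for further cases it may hold less often.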